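We write the reaction on the board, `[CH2:7]=[S+:2][O-:3].N#CC[C:6]#[CH:4]>>N#CC[C:6]1=[CH:4][O:3][S:2][CH2:7]1`, and look at what sits on each reacting atom. On the left, C7 is a methylene end, bonded to S2 and to two hydrogens. S2 carries the formal positive charge and O3 the formal negative one. In the alkyne, C4 is the terminal carbon with its one hydrogen. C6 bears a methylene group, and that methylene carries the cyano group, which the drawing leaves untouched.

Now we read off the changes. Two bonds form, C7-C6 and O3-C4. C7-S2 drops to a single bond, and C6-C4, drawn triple on the left, is drawn double on the right. The product as drawn is a ring of five atoms: C6, C4, O3, S2 and C7, with the side chain on C6.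

The step drawn here, read from left to right, is a 1,3-dipolar cycloaddition of a sulfine (a thiocarbonyl oxide) to an alkyne.

At the saddle point the reacting atoms form a ring of five atoms. That saddle point and the minima on both sides were optimised at B3LYP-D3(BJ)/def2-SVP, and every other level we take up is a single point on those geometries. Two questions go on the board. How high is the barrier at the level of the geometry? And what does each of the other levels give for these same structures?

A word before we write any energies: unless the sentence names something else, read every energy as electronic energy at B3LYP-D3(BJ)/def2-SVP in the gas phase and every barrier as measured from the separated molecules. The calculation finds an 11.8 kcal/mol barrier at B3LYP-D3(BJ)/def2-SVP in the gas phase, in electronic energy, above the separated molecules. For the whole step we write a -67.8 kcal/mol reaction energy at B3LYP-D3(BJ)/def2-SVP in the gas phase, in electronic energy, between the separate, relaxed molecules of the two sides.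

Next we take the two single points on a second basis set. The first of them yields an 18.1 kcal/mol barrier at B3LYP/6-31G(d)//B3LYP-D3(BJ)/def2-SVP in the gas phase, in electronic energy, above the separated molecules. Beside it we put a -61.7 kcal/mol reaction energy at B3LYP/6-31G(d)//B3LYP-D3(BJ)/def2-SVP in the gas phase, in electronic energy, between the separate, relaxed molecules of the two sides. Going from B3LYP-D3(BJ)/def2-SVP to B3LYP/6-31G(d)//B3LYP-D3(BJ)/def2-SVP, in electronic energy in the gas phase, raises the barrier, counted from the separated molecules, by 6.3 kcal/mol.

The second of the pair yields an 11.6 kcal/mol barrier at B3LYP-D3(BJ)/6-31G(d)//B3LYP-D3(BJ)/def2-SVP in the gas phase, in electronic energy, above the separated molecules. Beside it we put a -67.2 kcal/mol reaction energy at B3LYP-D3(BJ)/6-31G(d)//B3LYP-D3(BJ)/def2-SVP in the gas phase, in electronic energy, between the separate, relaxed molecules of the two sides. Going from B3LYP-D3(BJ)/def2-SVP to B3LYP-D3(BJ)/6-31G(d)//B3LYP-D3(BJ)/def2-SVP, in electronic energy in the gas phase, moves the barrier, counted from the separated molecules, by 0.2 kcal/mol: the two values count as about the same.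

Now another functional, on the basis set of the geometry: PBE0-D3(BJ)/def2-SVP. Here we write an 11.2 kcal/mol barrier at PBE0-D3(BJ)/def2-SVP//B3LYP-D3(BJ)/def2-SVP in the gas phase, in electronic energy, above the separated molecules. The step as a whole has a -75.2 kcal/mol reaction energy at PBE0-D3(BJ)/def2-SVP//B3LYP-D3(BJ)/def2-SVP in the gas phase, in electronic energy, between the separate, relaxed molecules of the two sides. Going from B3LYP-D3(BJ)/def2-SVP to PBE0-D3(BJ)/def2-SVP//B3LYP-D3(BJ)/def2-SVP, in electronic energy in the gas phase, moves the barrier, counted from the separated molecules, by 0.6 kcal/mol: the two values count as about the same.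

We keep that functional and change the basis set, which brings us to PBE0-D3(BJ)/def2-TZVP. The board now gets an 18.0 kcal/mol barrier at PBE0-D3(BJ)/def2-TZVP//B3LYP-D3(BJ)/def2-SVP in the gas phase, in electronic energy, above the separated molecules. Next to it goes a -58.2 kcal/mol reaction energy at PBE0-D3(BJ)/def2-TZVP//B3LYP-D3(BJ)/def2-SVP in the gas phase, in electronic energy, between the separate, relaxed molecules of the two sides. Going from B3LYP-D3(BJ)/def2-SVP to PBE0-D3(BJ)/def2-TZVP//B3LYP-D3(BJ)/def2-SVP, in electronic energy in the gas phase, raises the barrier, counted from the separated molecules, by 6.2 kcal/mol.

The final entry on the board is ωB97M-V/def2-TZVP. The calculation has a 22.2 kcal/mol barrier at ωB97M-V/def2-TZVP//B3LYP-D3(BJ)/def2-SVP in the gas phase, in electronic energy, above the separated molecules. For the whole step there stands a -54.1 kcal/mol reaction energy at ωB97M-V/def2-TZVP//B3LYP-D3(BJ)/def2-SVP in the gas phase, in electronic energy, between the separate, relaxed molecules of the two sides. Going from B3LYP-D3(BJ)/def2-SVP to ωB97M-V/def2-TZVP//B3LYP-D3(BJ)/def2-SVP, in electronic energy in the gas phase, raises the barrier, counted from the separated molecules, by 10.4 kcal/mol.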